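In `COC(=O)[N:9]=[N+:7]=[N-:8].COC(OC)/[CH:3]=[CH:4]/C>>COC(=O)[N:9]1[N:7]=[N:8][C@H:4](C)[C@H:3]1C(OC)OC`, two bonds have to be made, N9-C3 and N8-C4. No bond breaks as drawn; N9-N7 drops to a single bond and C3-C4 drops to a single bond. N9 carries the methoxycarbonyl group, C3 the dimethoxymethyl group and C4 the methyl group, and the two new bonds close a ring of five atoms in which N7 stands between N9 and N8. As drawn, from left to right, this step is a 1,3-dipolar cycloaddition of an azide to an alkene.

How high is the barrier of this step? Does the figure stay put when the kind of energy changes, when the method changes, when the medium changes?

A barrier needs a convention before it can be quoted. What follows is electronic energy at ωB97M-V/def2-TZVP on geometries from B3LYP-D3(BJ)/def2-SVP in the gas phase, with each barrier counted from the separated molecules, wherever nothing else is named. On that footing the calculation finds a 20.0 kcal/mol barrier at ωB97M-V/def2-TZVP//B3LYP-D3(BJ)/def2-SVP in the gas phase, in electronic energy, above the separated molecules.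

Now the kind of energy, for the same saddle point. Zero-point energy is the vibrational energy that a molecule retains even in its lowest vibrational state. With that term in place, the computed figure is a 21.1 kcal/mol barrier at ωB97M-V/def2-TZVP//B3LYP-D3(BJ)/def2-SVP in the gas phase, in electronic energy with zero-point energy, above the separated molecules. Enthalpy is the next kind, and the saddle point stands at a 20.6 kcal/mol barrier at ωB97M-V/def2-TZVP//B3LYP-D3(BJ)/def2-SVP in the gas phase, in enthalpy, above the separated molecules. Free energy comes after it, where the harmonic treatment yields a 34.2 kcal/mol barrier at ωB97M-V/def2-TZVP//B3LYP-D3(BJ)/def2-SVP in the gas phase, in free energy (harmonic, 1 atm), above the separated molecules. With the low modes treated after Grimme, the calculation reports a 35.2 kcal/mol barrier at ωB97M-V/def2-TZVP//B3LYP-D3(BJ)/def2-SVP in the gas phase, in free energy (low modes after Grimme, 1 atm), above the separated molecules. The standard state is the remaining term on this scale. With the harmonic treatment it gives a 32.3 kcal/mol barrier at ωB97M-V/def2-TZVP//B3LYP-D3(BJ)/def2-SVP in the gas phase, in free energy (harmonic, 1 M), above the separated molecules. With the low modes after Grimme it gives a 33.4 kcal/mol barrier at ωB97M-V/def2-TZVP//B3LYP-D3(BJ)/def2-SVP in the gas phase, in free energy (low modes after Grimme, 1 M), above the separated molecules.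

What of the method? Level after level on the same structures (the saddle point and the minima on both sides, from B3LYP-D3(BJ)/def2-SVP), the barrier in electronic energy above the separated molecules in the gas phase reads 12.4 kcal/mol at B3LYP-D3(BJ)/def2-SVP, 19.9 kcal/mol at B3LYP/6-31G(d), 10.8 kcal/mol at B3LYP-D3(BJ)/6-31G(d), 18.9 kcal/mol at ωB97X-D/6-311+G(d,p) and 20.0 kcal/mol at ωB97M-V/def2-TZVP. Each of these can be set beside the method that produced the geometries. In the first comparison, going from B3LYP-D3(BJ)/def2-SVP to B3LYP/6-31G(d)//B3LYP-D3(BJ)/def2-SVP, in electronic energy in the gas phase, raises the barrier, counted from the separated molecules, by 7.5 kcal/mol. In the second, going from B3LYP-D3(BJ)/def2-SVP to B3LYP-D3(BJ)/6-31G(d)//B3LYP-D3(BJ)/def2-SVP, in electronic energy in the gas phase, lowers the barrier, counted from the separated molecules, by 1.6 kcal/mol. In the third, going from B3LYP-D3(BJ)/def2-SVP to ωB97X-D/6-311+G(d,p)//B3LYP-D3(BJ)/def2-SVP, in electronic energy in the gas phase, raises the barrier, counted from the separated molecules, by 6.5 kcal/mol.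

The medium is the remaining question, and two continuum treatments of each of two solvents stand beside the gas phase. Going from the gas phase to a conductor-like polarizable continuum model of acetonitrile at B3LYP-D3(BJ)/def2-SVP, in electronic energy, raises the barrier, counted from the separated molecules, by 1.4 kcal/mol. With the second treatment of that solvent, going from the gas phase to the SMD (solvation model based on density) continuum model of acetonitrile at B3LYP-D3(BJ)/def2-SVP, in electronic energy, moves the barrier, counted from the separated molecules, by 0.0 kcal/mol: the two values count as about the same. For the other solvent, going from the gas phase to a conductor-like polarizable continuum model of toluene at B3LYP-D3(BJ)/def2-SVP, in electronic energy, moves the barrier, counted from the separated molecules, by 0.8 kcal/mol: the two values count as about the same. With its second treatment, going from the gas phase to the SMD (solvation model based on density) continuum model of toluene at B3LYP-D3(BJ)/def2-SVP, in electronic energy, moves the barrier, counted from the separated molecules, by 0.3 kcal/mol: the two values count as about the same.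

What remains is where the path ends, at the closed ring. The step has a reaction energy of -27.0 kcal/mol at ωB97M-V/def2-TZVP//B3LYP-D3(BJ)/def2-SVP in the gas phase, in electronic energy, between the minima at the two ends of the path. The same minima give a reaction energy of -21.4 kcal/mol at B3LYP-D3(BJ)/def2-SVP in the gas phase, in electronic energy, between the minima at the two ends of the path.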